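The forecaster could see the structures and the bonds that change; it could see no number of the calculation, and it could not look at the transition state itself. What, then, lay in front of it? The step as drawn is `CC(=O)[N-:5]/[N+:9](C)=[N:8]/C1CC1.C[CH:4]=[CH2:3]>>CC(=O)[N:5]1[N:9](C)[N:8](C2CC2)[CH2:3][C@@H:4]1C`. As drawn, from left to right, this step is a 1,3-dipolar cycloaddition of an azimine to an alkene. Partner A is `CC(=O)[N-:5]/[N+:9](C)=[N:8]/C1CC1`, which bears N5, N8 and N9, and partner B is `[CH2:3]=[CH:4]C`, which bears C3 and C4. In partner A, N5 carries the negative charge and the acetyl group, N9 carries the positive charge and a methyl group, and N8 carries the cyclopropyl group. In partner B, C3 is the terminal carbon and C4 carries the methyl group. Two bonds must form, N8-C3 and N5-C4. The product `CC(=O)N1[C@@H](C)CN(C2CC2)N1C` holds a five-membered ring of three nitrogens and two carbons.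

Three things have to be settled from that drawing alone: the height of the barrier, the lengths of the two forming bonds, and the look of the transition state. The forecaster reasoned that the acetyl group would weaken N5 as a donor and leave the dipole less reactive. It reasoned that partner B would offer neither a strong donor nor a strong acceptor, and that the frontier orbitals would match only modestly. The barrier should therefore be somewhat raised by the acetyl group. The forecaster judged N8 to be the more nucleophilic nitrogen and C3 to be the open end of the alkene. N8-C3 should therefore be the shorter of the forming bonds at the transition state. N5-C4 should be the longer one, with the acetyl group stabilising N5 and the methyl group on C4. The forecaster reasoned that an exothermic step with such a barrier would have a central transition state. Both bonds should still be long there.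

How high does the barrier stand? Unless something else is named, an energy here is an electronic energy at ωB97M-V/def2-TZVP on geometries from B3LYP-D3(BJ)/def2-SVP in the gas phase, and a barrier is counted from the complex of the two partners. The path computed for this step runs through the endo saddle point. On the geometries optimised at B3LYP-D3(BJ)/def2-SVP, the saddle point's and those of the minima on both sides, the barrier in electronic energy above the complex of the two partners in the gas phase comes to 14.7 kcal/mol at B3LYP-D3(BJ)/def2-SVP, 18.5 kcal/mol at M06-2X/6-311+G(d,p), 13.2 kcal/mol at PBE0-D3(BJ)/def2-SVP, 16.8 kcal/mol at ωB97X-D/def2-SVP and 19.8 kcal/mol at ωB97M-V/def2-TZVP. The blind forecast of 20.0 kcal/mol for the barrier in electronic energy above the complex of the two partners at ωB97M-V/def2-TZVP//B3LYP-D3(BJ)/def2-SVP in the gas phase came out 0.2 kcal/mol too high, which counts as a hit.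

Where does the path end? The calculation finds a -34.7 kcal/mol reaction energy in electronic energy between the minima at the two ends of the path at ωB97M-V/def2-TZVP//B3LYP-D3(BJ)/def2-SVP in the gas phase. What does reaching the saddle point cost each partner? The electronic distortion energy of partner A at B3LYP-D3(BJ)/def2-SVP in the gas phase, 9.8 kcal/mol, and that of partner B, 9.8 kcal/mol, are about the same. Against that cost stands an electronic interaction energy of -12.1 kcal/mol between the two distorted partners at the transition state at B3LYP-D3(BJ)/def2-SVP in the gas phase. Where do the frontier orbitals lie? The gap from the HOMO of partner A to the LUMO of partner B at B3LYP-D3(BJ)/def2-SVP, 6.6 eV, is larger than the gap from the HOMO of partner B to the LUMO of partner A at B3LYP-D3(BJ)/def2-SVP, 5.0 eV.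

Does anything interrupt the way from complex to product? The path runs in one stage, and the saddle point has a single imaginary frequency of 356i cm-1. What do the forming bonds look like at that point? The optimised structure has an N8-C3 distance of 2.08 Å at the transition state. The forecast of 2.15 Å for N8-C3 came out 0.07 Å too long, which counts as a hit. For the other forming bond it has an N5-C4 distance of 2.14 Å. The forecast of 2.35 Å for N5-C4 came out 0.21 Å too long.

What do the same bonds reach in the finished ring? The product end has an N8-C3 distance of 1.45 Å at the product end of the path and an N5-C4 distance of 1.48 Å. By bond order is meant the Wiberg bond order in the IAO basis, at B3LYP-D3(BJ)/def2-SVP. With that measure in hand, how far have the forming bonds come at the saddle point? The computed structure has a bond order of 0.42 for N8-C3 at the transition state and a bond order of 0.35 for N5-C4. On average the two forming bonds stand at 39% of their change in bond order. The blind forecast that the transition state would be central does not hold: the saddle point is early.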